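What barrier does the step `C[C:1]1=[N+:6]([O-:8])CCC1.C[N:2]=[CH2:5]>>C[C@:1]12CCC[N:6]1[O:8][N:2](C)[CH2:5]2` have in two kinds of calculation, and what do I allow for on a next step of its class?

C1-C5 and O8-N2 are the two bonds to be made, and C1-N6 and C5-N2 each drop to a single bond. As drawn, from left to right, this step is a 1,3-dipolar cycloaddition of a nitrone to an imine. This way round is one of two ways in which these two partners could add; calculation alone does not settle which way such partners take in an experiment.

Let us take the partners one at a time. In the nitrone, a five-membered ring holds C1 and N6 along with three methylene groups. C1 bears a methyl group and is double-bonded to N6, which carries the formal positive charge. O8 sits on N6 and carries the formal negative charge. In the imine, C5 is a methylene end, double-bonded to N2, and N2 bears a methyl group.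

The product has a new five-membered ring of C1, C5, N2, O8 and N6, fused to the original ring along C1-N6. N6 and O8 are now formally neutral, with O8 between N6 and N2. C1 now has four single bonds, to its methyl group, C5, N6 and a ring carbon, and is a stereocentre as drawn.

Counted from the separated molecules: electronic energies, gas phase, geometries from B3LYP-D3(BJ)/def2-SVP throughout. 18.2 kcal/mol at B3LYP-D3(BJ)/def2-SVP, 23.7 kcal/mol at ωB97M-V/def2-TZVP: this step's barrier moves by +5.5 kcal/mol between the two. The 65 steps of its class computed alike show +3.3 kcal/mol in the median for that change, eight of ten between +2.1 kcal/mol and +4.5 kcal/mol: this step lies over the upper end of that span. For a next step computed alike expect the barrier at ωB97M-V/def2-TZVP within 1.2 kcal/mol of its barrier at B3LYP-D3(BJ)/def2-SVP plus the class's median: no fewer than eight of ten counted steps lay within the allowance. With no median added, this step's two barriers, 18.2 kcal/mol and 23.7 kcal/mol, are 5.5 kcal/mol apart; after the median is added the sum, 21.5 kcal/mol, stands 2.2 kcal/mol away, outside the allowance. This step does not belong to the 65 steps counted.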